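In `C/[N+:8]([CH2-:1])=[CH:5]\C#N.CC(=O)[C:9](C)=[CH2:2]>>CC(=O)[C@:9]1(C)[CH2:1][N:8](C)[C@H:5](C#N)[CH2:2]1`, a cyano group sits on C5 of the ylide and an acetyl group sits on C9 of the alkene. As drawn, from left to right, this step is a 1,3-dipolar cycloaddition of an azomethine ylide to an alkene. The ylide `C/[N+:8]([CH2-:1])=[CH:5]\C#N` presents a chain of three atoms: C1, N8 and C5. C1 is a methylene carbon with a formal negative charge. N8 bears a methyl group and a formal positive charge, and it is drawn with a double bond to C5. C5 carries one hydrogen and the cyano group, so the two ends of the chain differ: C1 bears only hydrogens, whereas C5 bears a carbon substituent. The alkene `CC(=O)[C:9](C)=[CH2:2]` is a methyl ketone whose two alkene carbons also differ. C2 is a terminal methylene carbon, while C9 bears a methyl group and the acetyl group, with the carbonyl carbon attached directly to C9.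

Two bonds form. C5-C2 joins the cyano-bearing end of the ylide to the methylene end of the alkene, and C1-C9 joins the methylene end of the ylide to the substituted alkene carbon. C2-C9 and C5-N8 each drop to a single bond. The product `CC(=O)[C@:9]1(C)[CH2:1][N:8](C)[C@H:5](C#N)[CH2:2]1` contains a new five-membered ring of C1, N8, C5, C2 and C9, in which N8 carries a methyl group and no formal charge. C5 and C9 are now stereocentres: C5 bears the cyano group and one hydrogen, and C9 bears the methyl and acetyl groups.

Electronic energies in the gas phase, barriers from the complex of the two partners; both levels on geometries from B3LYP-D3(BJ)/def2-SVP. The two molecules first bind to a complex that lies 8.8 kcal/mol below them at B3LYP-D3(BJ)/def2-SVP; the saddle point lies above that complex and 6.8 kcal/mol below the separated molecules: hence the barriers here count from the complex. Keep basis-set superposition in mind: with a double-zeta basis, partners that sit close use each other's basis functions, so the complex and the saddle point both come out a few kcal/mol too low relative to the separated molecules. 2.0 kcal/mol at B3LYP-D3(BJ)/def2-SVP, 3.0 kcal/mol at B3LYP-D3(BJ)/def2-TZVP: this step's barrier moves by +1.0 kcal/mol between the two. For that change the class's median is +1.4 kcal/mol over 308 steps computed alike; eight of ten lie between +0.8 kcal/mol and +1.9 kcal/mol; this step lies inside that span. In eight of ten or more of these steps the class's median, added to the barrier at B3LYP-D3(BJ)/def2-SVP, gave the barrier at B3LYP-D3(BJ)/def2-TZVP to within 0.6 kcal/mol: on a next step of the class computed alike allow for that much. On this step itself 2.0 kcal/mol with the median added gives 3.4 kcal/mol, 0.4 kcal/mol from the 3.0 kcal/mol at B3LYP-D3(BJ)/def2-TZVP: within that allowance; without the median added the miss is 1.0 kcal/mol; this step is one of the 308 steps counted.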